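`C[C-:7]=[N+:8]=[CH:4]C.N[CH:6]=O`

Start with the bonds. C7-H6 forms. C4-C6 forms. C6-H6 breaks. That is the whole list of connections I have to redraw, so I keep it in front of me.

Now the structures. One partner is `C[C-:7]=[N+:8]=[CH:4]C`. It has a chain of three reacting atoms, C7, N8 and C4. C7 carries the formal negative charge and a methyl group. N8 carries the formal positive charge. C4 carries one hydrogen and a methyl group. The other partner is `N[CH:6]=O`. Its carbon C6 holds the amino group, the carbonyl oxygen and the hydrogen H6. The product is `C/[CH:7]=[N:8]/[CH:4](C)[C:6](N)=O`. There the former H6 sits on C7, and C6 is attached to C4 with its amino group and its oxygen still in place. The formal charges are gone.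

So H6 goes to one end of the three-atom chain, and the carbon it leaves goes to the other end. I write down what is open. Does H6 leave C6 as it arrives at C7, or one event after the other? Where on the path does the transition state lie? How high is the climb?

Two conventions, then I walk. On bond orders, the bond orders are of Wiberg's kind, in the IAO basis. On energies, energies are given in electronic energy at B3LYP-D3(BJ)/def2-SVP in the gas phase, unless something else is named, and a barrier is counted from the complex of the two partners.

I begin at the reactant end. I want to see how H6 stands between its two carbons, and what gap separates C4 from C6. In the calculation, at 1% of the stretch of the path in which the bonds change the electronic energy at B3LYP-D3(BJ)/def2-SVP in the gas phase is 12.0 kcal/mol above the complex of the two partners, with C7-H6 at 2.01 Å (bond order 0.06), C4-C6 at 2.78 Å (0.04), C6-H6 at 1.12 Å (0.84).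

Next I go to the top of the profile. As for its place, the transition state comes at 52% of the stretch of the path in which the bonds change. The things to look at there are the same three contacts. I read H6 against C6 and against C7, then the distance from C4 to C6. The optimised saddle point belongs to this spot: at 52% of the stretch of the path in which the bonds change the electronic energy at B3LYP-D3(BJ)/def2-SVP in the gas phase is 27.2 kcal/mol above the complex of the two partners, with C7-H6 at 1.53 Å (bond order 0.34), C4-C6 at 2.24 Å (0.31), C6-H6 at 1.29 Å (0.57).

I take H6 alone for a moment. It has an old partner and a new one, and I ask how each of its bonds stands at the saddle point. The computed answer is that C7-H6 and C6-H6 are about equally far along at the transition state.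

Now the height. The path's own level gives a 27.2 kcal/mol barrier in electronic energy above the complex of the two partners at B3LYP-D3(BJ)/def2-SVP in the gas phase. A single-point energy on the same geometries yields a 28.8 kcal/mol barrier in electronic energy above the complex of the two partners at ωB97M-V/def2-TZVP//B3LYP-D3(BJ)/def2-SVP in the gas phase.

One question is left, the one on the handover of H6 over the whole path and not just at its top. Here the bond orders settle it: along the path C7-H6 and C6-H6 change together.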